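The bonds to be made and broken carry their atom labels in the reaction as drawn: `Fc1ccc([NH2+:8][BH3-:1])cc1.C/[CH:6]=[N:5]/C>>Fc1ccc([NH:8][BH2:1])cc1.C[CH2:6][NH:5]C`. As drawn, from left to right, this step is a transfer of two hydrogens from an amine borane to an imine. The amine borane is drawn with a formal positive charge on N8 and a formal negative charge on B1, and these two atoms are bonded to each other. N8 carries an aromatic ring, six carbons with a fluorine at the position para to N8, and two hydrogens, one of them the named H8. B1 carries three hydrogens, one of them the named H1. The imine is uncharged: C6 is doubly bonded to N5, C6 bears a methyl group and one hydrogen, and N5 bears a methyl group. Two hydrogens change partner. H8-N8 breaks and H8-N5 forms, which takes H8 from one nitrogen to the other. B1-H1 breaks and H1-C6 forms, which takes H1 from boron to carbon. The two hydrogens arrive at the two ends of the C6-N5 double bond, which drops to a single bond. The aromatic ring, its fluorine and both methyl groups keep their bonds as drawn. In the amine `C[CH2:6][NH:5]C`, C6 bears the former H1, a second hydrogen and its methyl group, and N5 bears the former H8 and its methyl group. The boron-containing product `[BH2:1][NH:8]c1ccc(F)cc1` is drawn uncharged, with one hydrogen on N8 and two on B1. Counted from the separated molecules: electronic energies, gas phase, geometries from B3LYP-D3(BJ)/def2-SVP throughout. The barrier of this step: 2.2 kcal/mol at B3LYP-D3(BJ)/def2-SVP; 6.6 kcal/mol at B3LYP-D3(BJ)/def2-TZVP; the move, +4.4 kcal/mol. Over 52 steps of the class, computed alike, that change has a median of +4.4 kcal/mol; its middle eight tenths run from +4.1 kcal/mol to +5.5 kcal/mol: this step lies inside that span. The barrier at B3LYP-D3(BJ)/def2-SVP with the class's median added came within 1.1 kcal/mol of the barrier at B3LYP-D3(BJ)/def2-TZVP in eight of ten or more of these steps: allow for as much on a next step of the class. For this step too the sum came within the allowance: 6.6 kcal/mol, 0.0 kcal/mol from its barrier at B3LYP-D3(BJ)/def2-TZVP; taken as it is, the barrier at B3LYP-D3(BJ)/def2-SVP misses that at B3LYP-D3(BJ)/def2-TZVP by 4.4 kcal/mol; this step is itself among the 52 steps counted.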